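A: The forecaster thought at once of a closure that gives off a hydrogen molecule. The reactant is `CC#CC[C@H]1CN1`, labelled `C1N[C@H:4]1C[C:8]#[C:7][CH3:3]`.

B: What do the drawn structures require?

A: C4 is the aziridine carbon that carries H4. C3 is the methyl carbon at the outer side of the alkyne, and it carries H3. C4-H4 breaks and C3-H3 breaks. H3-H4 forms, and C8-C4 forms, which closes a three-membered carbon ring on C4. The products are `[CH2:3]=[C:7]=[C:8]1C[C@:4]12CN2` and `[H][H]`. The reacting atoms make a ring of six at the saddle point: C4, C8, C7, C3, H3 and H4.

B: How did the forecaster get from there to a height?

A: The forecaster reasoned that the product side should be costly, since it would hold two small rings sharing one carbon and an allene fixed to one of them. It reasoned that the new bond between the two hydrogens could not pay for two broken bonds to hydrogen and a lost triple bond. The forecaster thought the nitrogen lone pair would give C4 no real help. It thought the methyl hydrogens would be only weakly activated by the alkyne. The forecaster concluded that the barrier should lie above what pericyclic steps usually show.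

B: And the look of the saddle point?

A: The forecaster argued that a step this costly should have a product-like saddle point. It expected the bond between the hydrogens to be largely made and somewhat beyond its final length. It expected the bond from C4 to its hydrogen to be substantially stretched.

B: Then the geometry. What does the calculation give for the four bonds?

A: The calculation gives lengths of 0.85 Å for H3-H4 and 2.01 Å for C8-C4 and 1.69 Å for C4-H4 and 1.89 Å for C3-H3 at the transition state. For reference, it gives C4-H4 measuring 1.09 Å in the reactant as the data set optimised it and C3-H3 measuring 1.10 Å. On the product side it gives H3-H4 measuring 0.75 Å in the products as the data set optimised them together and C8-C4 measuring 1.45 Å.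

B: Lengths of different kinds of bond are awkward to set side by side. Are there bond orders?

A: Yes, and the convention is this: charges are IAO charges and bond orders are Wiberg bond orders in the IAO basis, at B3LYP-D3(BJ)/def2-SVP on the data set's geometries. On how far each has come: H3-H4 stands at 69% of its change in bond order at the transition state, and C8-C4 stands at 38% of its change in bond order. For the two bonds to hydrogen, C4-H4 stands at 71% of its change in bond order, and C3-H3 stands at 77% of its change in bond order.

B: So what of the ring closure against the hydrogen molecule?

A: H3-H4 is further along than C8-C4 at the transition state. Over the set, on average the four forming and breaking bonds stand at 64% of their change in bond order at the transition state.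

B: Do the two hydrogens carry charge at that point?

A: The calculation gives H4 with a charge of 0.00 e and H3 with a charge of -0.02 e. In the reactant picture it gives H4 with a charge of 0.12 e in the reactant as the data set optimised it and H3 with a charge of 0.15 e.

B: Now the energies. On what footing?

A: As a convention, what follows is electronic energy at B97-D3/def2-mSVP in the gas phase wherever nothing else is named, with each barrier counted from the reactant as the data set optimised it. The energies at B97-D3/def2-mSVP are those of the data set of Grambow, Pattanaik and Green; the set checked that the motion of the imaginary mode fits the bonds that change and reports no path followed down from the saddle point; bond orders, charges and any energy named at B3LYP-D3(BJ)/def2-SVP are ours, on the data set's geometries. The calculation gives a barrier of 97.1 kcal/mol in electronic energy at B97-D3/def2-mSVP in the gas phase (above the reactant as the data set optimised it).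

B: And the two sides against each other?

A: The calculation gives a reaction energy of 49.9 kcal/mol in electronic energy at B97-D3/def2-mSVP in the gas phase (between the two sides as the data set optimised them). For the way back it gives a 47.2 kcal/mol reverse barrier in electronic energy at B97-D3/def2-mSVP in the gas phase (above the products as the data set optimised them together, as one complex).

B: Take the guesses one by one. The height?

A: On the height, the blind forecast of 92.0 kcal/mol for the barrier in electronic energy at B97-D3/def2-mSVP in the gas phase (above the reactant as the data set optimised it) came out 5.1 kcal/mol too low.

B: The character of the saddle point?

A: On that, the blind forecast that the transition state would be late holds: the saddle point is late.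

B: The distance between the two hydrogens?

A: There, the blind forecast of 0.95 Å for H3-H4 at the transition state came out 0.10 Å too long, which counts as a hit.

B: And the bond from C4 to its hydrogen?

A: For that bond, the forecast of 1.55 Å for C4-H4 came out 0.14 Å too short, which counts as a hit.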